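`O=[C:5]=[CH:7]Cl.C[C:9]1=[CH:6]C1`

Chlorine and one hydrogen sit on C7, a methyl group sits on C9, and one hydrogen sits on C6 in the reaction as drawn: `O=[C:5]=[CH:7]Cl.C[C:9]1=[CH:6]C1>>C[C@@:9]12C[C@@H:6]1[C:5](=O)[C@H:7]2Cl`. As drawn, from left to right, this step is a [2+2] cycloaddition of a ketene with an alkene to a cyclobutanone.

The ketene is `O=[C:5]=[CH:7]Cl`. Its C5 carries the oxygen through a double bond and is joined to C7 through another double bond, and C5 bears neither hydrogen nor chlorine. The alkene is `C[C:9]1=[CH:6]C1`, a three-membered ring built from C9, C6 and a methylene carbon. The double bond of the alkene is C6-C9, and it lies inside that ring. Each of its two carbons is also bonded to the methylene carbon, which has no label and takes no part in the bonds that change.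

Two bonds form between the partners. The new bond C7-C9 joins the carbon with the chlorine to the carbon with the methyl group. The new bond C5-C6 joins the carbon with the oxygen to the ring carbon with the hydrogen. As drawn, the pairing is therefore head to tail in one definite sense: chlorine ends up on the carbon next to the methyl-bearing carbon, and the carbonyl carbon ends up next to the hydrogen-bearing ring carbon. In the same step, C7-C5 drops to a single bond, and C6-C9 drops to a single bond.

New in the product is a four-membered ring of C5, C6, C9 and C7, which shares the C6-C9 bond with the three-membered ring. C5 is now a ketone carbon, and the product is drawn with stereocentres at C6, C7 and C9.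

Electronic energies in the gas phase, barriers from the separated molecules; both levels on geometries from B3LYP-D3(BJ)/def2-SVP. Between B3LYP-D3(BJ)/def2-SVP and ωB97M-V/def2-TZVP this step's barrier moves by +4.5 kcal/mol: from 5.7 kcal/mol to 10.2 kcal/mol. Of its class 87 steps are computed alike: for them that move has a median of +5.5 kcal/mol, and eight of ten lie between +4.8 kcal/mol and +6.7 kcal/mol: this step lies under the lower end of that span. In eight of ten or more of these steps the class's median, added to the barrier at B3LYP-D3(BJ)/def2-SVP, gave the barrier at ωB97M-V/def2-TZVP to within 1.2 kcal/mol: on a next step of the class computed alike allow for that much. For this step the sum is 11.2 kcal/mol and the barrier at ωB97M-V/def2-TZVP 10.2 kcal/mol: 1.0 kcal/mol apart, within the allowance; that allowance is the span's longer side: a step can lie beyond the nearer end of the span and within the allowance; without the median added the miss is 4.5 kcal/mol; this step is itself among the 87 steps counted.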